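Bonds to sort out in `CCC/C(C)=[C:1]1/[CH2:9][C:4](=O)[O:5]1>>CCCC(C)=[C:1]=[CH2:9].O=[C:4]=[O:5]`: C9-C4 breaks and O5-C1 breaks.

The step drawn here, read from left to right, is a loss of carbon dioxide from a 4-alkylidene beta-lactone to an allene.

Left side, one molecule, built on a four-membered ring of C1, C9, C4 and O5. C9 is the ring's methylene carbon, bonded to C1 and C4. C4 is the carbonyl carbon of the lactone: it carries a doubly bonded oxygen outside the ring and a single bond to the ring oxygen O5. O5 is bonded to both C4 and C1. C1 has no hydrogen; outside the ring it is doubly bonded to an alkene carbon bearing a methyl group and a straight propyl chain.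

Right side, two molecules. The allene `[CH2:9]=[C:1]=C(C)CCC` has C1 as its central carbon, C9 as its methylene end, and the carbon with the methyl group and propyl chain at the other end. Carbon dioxide `O=[C:4]=[O:5]` has C4 at its centre, with O5 on one side and the former carbonyl oxygen on the other.

The product side joins no pair of atoms that was unconnected on the left. C9-C1, a single bond in the ring, rises to a double bond. C4-O5 also rises to a double bond.

The energies are electronic, in the gas phase; by reaction energy is meant the difference between the separate, relaxed molecules of the two sides; both levels are run on one set of geometries, from B3LYP-D3(BJ)/def2-SVP.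

For this step the calculation gives a reaction energy of -2.0 kcal/mol at B3LYP/def2-SVP and of 1.9 kcal/mol at B3LYP-D3(BJ)/def2-SVP: a shift of +3.9 kcal/mol; the reaction energy's sign turns between the two levels.

Within the class, over 60 counted steps, shifts run from +2.9 kcal/mol to +4.5 kcal/mol in eight cases of ten, with a median of +3.3 kcal/mol; this step, one of those counted, lies inside that span.

With a further step of this class in hand, add 3.3 kcal/mol to the value at B3LYP/def2-SVP, and the result estimates that step's reaction energy at B3LYP-D3(BJ)/def2-SVP, allowing 1.2 kcal/mol (how far that span reaches from its median); what the margin covers is the shift's spread among the counted steps, not the error of either level.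

Applied to this step, the rule turns -2.0 kcal/mol into 1.3 kcal/mol (plus 3.3 kcal/mol), where B3LYP-D3(BJ)/def2-SVP gives 1.9 kcal/mol; the two values lie 0.6 kcal/mol apart, inside the margin.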